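`C/[N:3]=[N+:4](\C)[N-:2]c1cc(F)cc(F)c1.Br[C:9]#[CH:7]>>C[N:3]1[N:4](C)[N:2](c2cc(F)cc(F)c2)[CH:7]=[C:9]1Br`

`C/[N:3]=[N+:4](\C)[N-:2]c1ccccc1.Br[C:9]#[CH:7]>>C[N:3]1[N:4](C)[N:2](c2ccccc2)[CH:7]=[C:9]1Br`

The two reactions shown share their class: either one, taken from left to right as drawn, is a 1,3-dipolar cycloaddition of an azimine to an alkyne.

What the 3,5-difluorophenyl member and the phenyl member share is the alkyne on the left-hand side, with bromine on C9 and hydrogen on C7, and the chain of three nitrogen atoms, N3, N4 and N2, that meets it. In each member the left-hand side holds two separate molecules: that alkyne and an azimine. In the azimine, N3 carries a methyl group and a double bond to N4, N4 carries a methyl group and the formal positive charge, and N2 carries the formal negative charge and the aryl group. The right-hand side of each member is one molecule, a five-membered ring of N3, N4, N2, C7 and C9 with no formal charges. Two bonds form in both reactions: N3-C9 and N2-C7. No bond is gone entirely between any pair of atoms. N3-N4 drops to a single bond, and C9-C7, triple on the left-hand side, is double on the right-hand side. The one group that is changed is the group on N2: 3,5-difluorophenyl in the 3,5-difluorophenyl member, phenyl in the phenyl member. On both sides it sits directly on N2, an atom of the new bond N2-C7. The two fluorine atoms that tell the members apart stand further off, on the ring, with ring carbons between them and N2.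

One definition serves both members: right-hand side less left-hand side, taken between the separate, relaxed molecules of the two sides; the level B3LYP-D3(BJ)/def2-SVP and the gas phase are common to the four reaction energies; the four numbers rest on the structures optimised at B3LYP-D3(BJ)/def2-SVP, on which the harmonic frequencies are computed at the same level; lower means further towards the negative; at 1.0 kcal/mol or less apart, two reaction energies are too close to call; the conditions behind a free energy are an ideal gas at 1 atm for each molecule, and 298.15 K; a product that is one molecule has less free motion than the two reactants had, and only the free energy counts that loss of entropy. The 3,5-difluorophenyl member's reaction energy in electronic energy amounts to -61.2 kcal/mol, the phenyl member's to -71.4 kcal/mol; the phenyl member's reaction energy is the lower of the two, by 10.2 kcal/mol. The 3,5-difluorophenyl member has a reaction energy of -45.8 kcal/mol in free energy, the phenyl member one of -55.9 kcal/mol: a difference of 10.1 kcal/mol, and the phenyl member lies lower. Subtracting the 3,5-difluorophenyl member's reaction energy from the phenyl member's gives the energy of a formal exchange: the phenyl member's reaction forwards, the 3,5-difluorophenyl member's backwards. As the kind of energy changes, the 3,5-difluorophenyl member's reaction energy shifts by +15.4 kcal/mol, the phenyl member's by +15.5 kcal/mol; the difference was -10.2 kcal/mol and becomes -10.1 kcal/mol: a change of 0.1 kcal/mol. For 570 pairs from 377 reactions of the class, the median sizes are 17.1 kcal/mol for the shift of a reaction energy and 0.7 kcal/mol for the change of a difference; in eight pairs out of ten the change stays at 1.3 kcal/mol or less; for the 447 pairs that can be ranked in electronic energy, the ranking in free energy is the same in 418, reversed in 1 and too close to call in 28; this pair was itself counted. If the pair is a new one of this class, take the difference in free energy to be its value in electronic energy: within 1.3 kcal/mol of that value eight times out of ten; the lower member stays the lower in 418 of 447 pairs that can be ranked; one reaction energy alone shifts by 17.1 kcal/mol in the median, at least double the 0.7 kcal/mol of a difference; whether the harmonic treatment is right in itself, these counts do not say. This pair's own difference changes by 0.1 kcal/mol between the two settings, within the rule's 1.3 kcal/mol; in electronic energy as in free energy, the lower reaction energy belongs to the phenyl member.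

How often such an estimate holds was counted on some computed cases of the class; for further cases it may hold less often.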